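How high is the barrier for this turn? I go to the drawing first. `CO[c:7]1cc2ncnc(N3CCCc4ccccc43)c2c[c:4]1[NH:1][C:5]([CH:2]=C(C)C)=[O:6]` Nothing is made or broken here, and start and end are drawn alike. I find the moving part at C5-N1. C5 holds O6 and C2. C2 leads into the dimethylvinyl group. N1 holds H1 and C4. C4 sits in a fused aromatic frame, and its neighbour C7 carries the methoxy group. At the far end of the frame, a second fused ring system hangs from a ring carbon through its own nitrogen. The step is a rotation about the bond from carbon to nitrogen in an N-aryl amide. I want numbers for this turn, and I have one source. Behind both energies and geometries stands OrbMol v2, which is a neural network potential.

The forecaster worked blind, with a note on the starting form, the drawing and the kind of step, and no number. The forecaster reasoned that the turn had to break the overlap of the nitrogen lone pair with the carbonyl, and judged the start unusually well settled, with the ring at C4 held in the amide plane, H1 reaching toward the methoxy oxygen in a weak hydrogen bond, and a ring hydrogen ortho to the nitrogen touching O6. The forecaster thought that the aryl ring's competition for the lone pair and the conjugated alkene at C2 would pull the barrier below that of a simple alkyl amide, while the settled start pushed back, and pictured a pyramidalised nitrogen at the transition state. For the end, the forecaster placed H1 beside O6 and saw the ring forced against the dimethylvinyl group, where it had to twist out of plane, giving up conjugation and its ortho contact with O6, while H1 partly kept its contact with the methoxy oxygen. That put the end well above the start. At the transition state, the forecaster reasoned, the partial double bond was gone, leaving C5-N1 stretched toward a single bond between a trigonal carbon and a pyramidal nitrogen.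

I turn to the calculation now. OrbMol v2 was trained to match ωB97M-V with def2-TZVPD. The path has its start, its saddle point and its end. I watch the atoms on N1 first. At the start C4 stands on the side of O6, and at the end H1 does. I follow the angles. The dihedral angle O6-C5-N1-H1 goes from about 180° at the start to 71° in the transition state and to about 10° at the end. The dihedral angle O6-C5-N1-C4 moves from about 5° through -60° in the transition state to about -160°. At the saddle point C4 and H1 straddle the carbonyl plane and lean toward O6. Now I want the energy. The scale is gas-phase electronic energy, from the starting minimum. I read a climb of 14.1 kcal/mol to the saddle point. The path started from one initial conformer. I set that beside the forecast. The guess for the barrier, 16.0 kcal/mol, proved 1.9 kcal/mol too high. I go on along the path. The step ends 1.6 kcal/mol above its start. The forecast of 5.5 kcal/mol for the end minus the start lay 3.9 kcal/mol too high. I also note a barrier of 12.5 kcal/mol for the way back. Now the geometry. C5-N1 is 1.38 Å at the start, 1.45 Å in the transition structure and 1.38 Å at the end. The guess for the axis at the transition state, 1.44 Å, came out 0.01 Å too short. I keep reading. The angle sum at N1 reads about 340° at the transition state, against 360° at the start and 359° at the end. At the start the departure from flat about C4-N1 is about 5°, at the saddle point about 30°, at the end about 15°. I look past the carbonyl. The group joined through C5-C2 turns as well. C5-C2 runs from 1.49 Å through 1.47 Å in the transition state to 1.48 Å. I end on the extent of the work. Just one of the two ways over the top was followed.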